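`CC(=O)c1ccc(/[CH:7]=[CH:1]/[CH2:4][SiH2:6]C)cc1>>CC(=O)c1ccc([C@H:7]([SiH2:6]C)[CH:1]=[CH2:4])cc1`

`C[SiH2:6][CH2:4]/[CH:1]=[CH:7]/c1ccc(F)cc1>>C[SiH2:6][C@H:7](c1ccc(F)cc1)[CH:1]=[CH2:4]`

As drawn, from left to right, either reaction is a 1,3-silyl shift of an allylsilane.

The single change between the two structures is one ring substituent: an acetyl group in the 4-acetylphenyl member, a fluorine atom in the 4-fluorophenyl member. Each reactant is a methylsilyl compound in which Si6 carries one methyl group, two hydrogens and the methylene carbon C4. C4 is bonded to C1, and C1 is joined by a trans double bond to C7, which carries one hydrogen and the aryl ring. The atoms C4, C1 and C7 form the allyl unit, with silicon at one end and the ring at the other. The bond changes are the same in both reactions. Si6-C7 forms and Si6-C4 breaks, and the silyl group ends up at the opposite end of the allyl unit. C4-C1 rises to a double bond, and C1-C7 drops to a single bond. The aryl group stands directly on C7, an atom that gains a bond; the substituent that differs is further off, on the ring carbon para to that attachment. Each product has C7 bonded to hydrogen, Si6, the aryl ring and C1, and C1 and C4 form a terminal vinyl group.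

Gaps of 1.0 kcal/mol or less are left uncalled; one set of geometries, from B3LYP-D3(BJ)/def2-SVP, serves both levels; for either member a barrier is the height above the reactant at its lowest located minimum; the numbers compared are electronic energies in the gas phase. At M06-2X/def2-TZVP the barrier is 44.1 kcal/mol for the 4-acetylphenyl member and 45.3 kcal/mol for the 4-fluorophenyl member; the gap is 1.2 kcal/mol, and the lower barrier is the 4-acetylphenyl member's. At ωB97M-V/def2-TZVP the calculation gives 46.1 kcal/mol for the 4-acetylphenyl member and 47.1 kcal/mol for the 4-fluorophenyl member; with 1.0 kcal/mol between the two, the barriers are too close to call. Set against M06-2X/def2-TZVP, ωB97M-V/def2-TZVP moves the 4-acetylphenyl member's barrier by +2.0 kcal/mol and the 4-fluorophenyl member's by +1.8 kcal/mol; taken as the 4-fluorophenyl member's barrier less the 4-acetylphenyl member's, the gap is +1.2 kcal/mol at M06-2X/def2-TZVP and +1.0 kcal/mol at ωB97M-V/def2-TZVP, a move of 0.2 kcal/mol. Among 257 counted pairs that 198 reactions of the class form, the sizes of the moves have these medians: 1.4 kcal/mol for a barrier, 0.2 kcal/mol for a gap; for eight of ten gaps the move is 0.6 kcal/mol or less; where the gap is called at M06-2X/def2-TZVP, in 161 pairs, the order holds at ωB97M-V/def2-TZVP in 148, turns in none and is too close to call in 13; this pair is one of those counted. Turning to a further pair of the class, the gap at ωB97M-V/def2-TZVP is usually found within 0.6 kcal/mol of the gap at M06-2X/def2-TZVP; a single barrier is another matter: its median move, 1.4 kcal/mol, is at least twice the gap's, 0.2 kcal/mol; these numbers leave aside how near either level comes to the truth. This pair's gap moves by 0.2 kcal/mol, within the allowance of 0.6 kcal/mol; and the order that is called at M06-2X/def2-TZVP cannot be called at ωB97M-V/def2-TZVP.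

How often such an estimate holds was counted on some computed cases of the class; for further cases it may hold less often.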